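The question is this: for the reaction `O(C1=C/C(=N\c2ccc(cc2)Cl)c2ccccc2C1=O)C[C:1]#[CH:2].c1cc(OC)ccc1[N:5]=[N+:9]=[N-:6]>>O=C1C(OC[c:1]2[cH:2][n:6][n:9][n:5]2-c2ccc(OC)cc2)=C/C(c2ccccc12)=N\c1ccc(cc1)Cl`, how high is the barrier, and how long are the two forming bonds at the transition state?

The substrate carries a terminal alkyne. C2 bears the hydrogen, and C1 bears a methylene that is tied through an ether oxygen to the ring system with the ketone and the imine. The anisyl azide holds N5 on its methoxyphenyl ring, with N9 in the middle of the azide and N6 at its end. The bonds C2-N6 and C1-N5 form, so in the product the oxymethylene group on C1 and the aryl group on N5 stand on neighbouring ring atoms. The product holds a five-membered ring. As drawn, the step is a cycloaddition of an azide to a terminal alkyne that gives the 1,5-triazole.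

The forecaster was shown the structures, the bonds that change, the method and the questions, but no number. The forecaster judged that the ring system would act only weakly on the alkyne because a methylene and an ether oxygen would separate them. The forecaster thought the gain from pairing this alkyne with the methoxy-bearing azide would be small. The barrier should therefore stay close to that of ordinary azide and alkyne additions, because both partners would have to bend. The forecaster assumed the large partners would stack in the reactant minimum, and it reasoned that only part of that attraction would remain at the transition state. That should add some cost. It expected a small further cost from the oxymethylene group standing close to the aryl ring on N5. For the geometry, the forecaster reasoned that the exposed terminal nitrogen N6 would approach the terminal carbon C2 more closely. It expected the pairing of the substituted carbon C1 with the substituted nitrogen N5 to give the longer forming bond.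

Now the calculation. The neural network potential OrbMol v2 yielded the coordinates and energies. The potential imitates ωB97M-V/def2-TZVPD. Geometries and energies both carry a correction from a small network trained on similar steps at the potential's target DFT level. Gas-phase electronic energy is meant, measured from the complex of both partners.

This step has an activation barrier of 31.4 kcal/mol. The blind forecast of 23.0 kcal/mol for the barrier was 8.4 kcal/mol too low. For the whole step, the computation returns a -58.8 kcal/mol reaction energy from one end of the path to the other. The barrier is counted from one arrangement and conformer of the partners, and a lower one is not ruled out.

Next comes the structure of the saddle point, and for its bonds, Wiberg bond orders and charges were computed with GFN2-xTB. The two forming bonds show a bond order of 0.30 for C2-N6 at the saddle point and a bond order of 0.23 for C1-N5. In the same structure the alkyne bond and the two azide bonds show a bond order of 2.57 for C2-C1, a bond order of 1.44 for N5-N9 and a bond order of 2.06 for N9-N6.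

The lengths remain. The finished ring has C2-N6 of length 1.36 Å at the product end of the path and C1-N5 at 1.36 Å at the path's end. The optimised saddle point has C2-N6 of length 2.09 Å. The forecast of 2.07 Å for C2-N6 turned out 0.02 Å too short. The other new bond, on the side of the substituted carbon, appears as C1-N5 at 2.16 Å at the transition state. The guess of 2.21 Å for C1-N5 proved 0.05 Å too long.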